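In `Cl[C:2]#[N+:5][O-:6].CN(C)[C:7]#[C:9]C>>CN(C)[c:7]1[o:6][n:5][c:2](Cl)[c:9]1C` the bonds that have to be made are C2-C9 and O6-C7, and the triple bonds C2-N5 and C9-C7 each have to give up one of their three bonds.

The step drawn here, read from left to right, is a 1,3-dipolar cycloaddition of a nitrile oxide to an alkyne.

In the nitrile oxide, C2 carries a chlorine atom and is triple-bonded to N5, and N5 is singly bonded to O6. The drawing puts a formal positive charge on N5 and a formal negative charge on O6. The two carbons of the alkyne are C7 and C9: C7 carries a dimethylamino group and C9 carries a methyl group. The drawing also fixes which end meets which: C2 pairs with the methyl-bearing carbon, and O6 pairs with the amino-bearing carbon. New in the product is a five-membered ring of O6, N5, C2, C9 and C7, and the formal charges are gone. C2 now bears chlorine, N5 and C9, while C7 bears O6, C9 and the amino nitrogen.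

Gas phase, electronic energies, barriers from the complex of the two partners; the geometries come from B3LYP-D3(BJ)/def2-SVP.

6.5 kcal/mol at B3LYP-D3(BJ)/def2-SVP, 6.7 kcal/mol at B3LYP-D3(BJ)/def2-TZVP: this step's barrier moves by +0.2 kcal/mol between the two.

Eight of ten of the 37 steps of its class computed alike show a move between -0.3 kcal/mol and +0.9 kcal/mol, with a median of +0.3 kcal/mol: this step lies inside that span.

In the median the class hardly moves, by +0.3 kcal/mol: what matters is the allowance; the B3LYP-D3(BJ)/def2-TZVP barrier of a next step computed alike is estimated from its B3LYP-D3(BJ)/def2-SVP barrier by adding the class's median, and 0.6 kcal/mol is the allowance: of the steps counted, eight of ten or more bear that out.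

With nothing added this step's barriers at B3LYP-D3(BJ)/def2-SVP and at B3LYP-D3(BJ)/def2-TZVP lie 0.2 kcal/mol apart; after the median is added the sum, 6.8 kcal/mol, stands 0.1 kcal/mol away, within the allowance.

This step belongs to the 37 steps counted.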